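How high is the barrier for the step drawn here, and where does its end lie against its start? The answer begins with the drawing.

`[Pd:1]([Br:2])(<-[C:5]1N(C=CN1c1c(cccc1C(C)C)C(C)C)c1c(cccc1C(C)C)C(C)C)[CH2:4][CH2:6]c1nc2c(cccc2)cc1CNc1cccc(c1)C>>[PdH:1]<-1(<-[CH:6](c2nc3c(cc2CNc2cc(ccc2)C)cccc3)=[CH2:4]1)(<-[C:5]1N(c2c(C(C)C)cccc2C(C)C)C=CN1c1c(cccc1C(C)C)C(C)C)[Br:2]`

In kind, the step is a beta-hydride elimination at palladium. An arrow marks a ligand atom that lends electrons to the metal, and neighbouring carbons with arrows are held side-on as one unit. OrbMol v2 (a neural network potential) provided both energies and geometries. In the drawing Pd1-H6 forms while C6-H6 breaks; C6 joins Pd1 as part of the bound alkene. C4 and C6 form the chain on the metal, and C6 carries a quinoline ring whose neighbouring ring carbon bears a methylene arm ending in an amine on a methylphenyl ring. The ligands of Pd1 at the start include a bis(diisopropylphenyl) imidazolylidene carbene and bromide. At the start H6 and C6 are held by Pd1 in an agostic contact, which the drawing omits. At the start C4 stands across Pd1 from C5, at the end the former H6 from Br2; rearranged forms were left out.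

A forecaster, given a note on the starting form, the drawing and the kind of step and no number, reasoned as follows. It took Pd1 to have an open site beside its strong carbene donor, bromide and alkyl, and it judged that the tight contact of C6-H6 with the metal had already paid much of the cost of bringing the hydrogen in, leaving only a small barrier. With C4 opposite the strongest donor, it thought Pd1-C4 weakened and ready to become an alkene contact, while bromide opposite H6 seemed a good partner for the new hydride. The quinoline ring on C6 seemed to help twice, by stabilising the forming alkene and by loosening C6-H6. The large aryl groups and the remote amine arm, it reasoned, would add little, as the geometry changed little. It placed the product slightly above the start, a strong carbon-hydrogen bond being traded for a palladium-hydrogen bond and a weaker alkene bond. It pictured a late saddle point, with Pd1-H6 almost a full hydride bond and C6-H6 substantially stretched.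

OrbMol v2 imitates ωB97M-V/def2-TZVPD, and a small network trained at this level on similar steps corrected its electronic energies. In the reactant form Pd1-C5 is 2.09 Å, at the transition state 2.05 Å, in the product form 1.99 Å. Pd1-Br2 runs from 2.45 Å through 2.50 Å at the saddle point to 2.55 Å. The measure is gas-phase electronic energy, from the starting form. The answer is a 1.3 kcal/mol barrier. A single starting conformer underlies the barrier. For the barrier the forecast was 5.0 kcal/mol, 3.7 kcal/mol too high. The second minimum sits 3.7 kcal/mol below the first. The forecast of 2.5 kcal/mol for end minus start was 6.2 kcal/mol too high. One barrier of the step, forward or back, is near the error of the method. Zero-point energy is missing from the electronic energies, and a hydrogen moves in this step.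

Turn next to the moving hydrogen. C6-H6 runs from 1.23 Å in the reactant form to 1.61 Å at the transition state. For C6-H6 in the transition structure the forecast was 1.50 Å, 0.11 Å too short. Pd1-H6 moves from 1.56 Å in the transition structure to 1.53 Å in the product form. On Pd1-H6 at the saddle point the forecaster gave 1.60 Å, which is 0.04 Å too long. At the saddle point the angle C6-H6-Pd1 is 89°, in the product form 69°. Pd1-C6 goes from 2.27 Å in the reactant form to 2.22 Å at the saddle point. At the transition state Pd1-C4 is 2.11 Å; it is 2.01 Å in the reactant form and 2.27 Å in the product form. C4-C6 goes from 1.47 Å through 1.41 Å at the saddle to 1.36 Å. Only this step of the cycle was calculated.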